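All four paths start from the same two molecules: the diene `C/[CH:7]=[CH:5]/[CH:4]=[CH2:3]` and the alkene `CO/[CH:6]=[CH:2]/[N+](=O)[O-]`. In the diene, C3 is the methylene end and C7 is the end that carries the methyl group. In the alkene, C6 carries the methoxy group and C2 carries the nitro group. On every path two new carbon-carbon bonds join the ends of the diene to the alkene carbons, and a six-membered ring closes. C4-C5 rises to a double bond, while C3-C4, C5-C7 and C2-C6 each drop to a single bond.

The fork lies in which ends meet. On the two meta paths, C3-C2 and C7-C6 form, as in `C/[CH:7]=[CH:5]/[CH:4]=[CH2:3].CO/[CH:6]=[CH:2]/[N+](=O)[O-]>>CO[C@@H:6]1[C@@H:7](C)[CH:5]=[CH:4][CH2:3][C@H:2]1[N+](=O)[O-]`. On the two ortho paths, C3-C6 and C7-C2 form, as in `C/[CH:7]=[CH:5]/[CH:4]=[CH2:3].CO/[CH:6]=[CH:2]/[N+](=O)[O-]>>CO[C@@H:6]1[CH2:3][CH:4]=[CH:5][C@@H:7](C)[C@H:2]1[N+](=O)[O-]`. Each pairing then goes by two names, endo and exo. The endo meta path leads to `CO[C@H]1[C@H]([N+](=O)[O-])CC=C[C@@H]1C` and the exo meta path to `CO[C@H]1[C@@H](C)C=CC[C@@H]1[N+](=O)[O-]`. The endo ortho path leads to `CO[C@@H]1CC=C[C@@H](C)[C@H]1[N+](=O)[O-]` and the exo ortho path to `CO[C@@H]1CC=C[C@H](C)[C@H]1[N+](=O)[O-]`. How far has each new bond come at each transition state, and how high is each barrier?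

Distance and bond order can follow the new bonds. Throughout, the bond orders are of Wiberg's kind, in the IAO basis, at B3LYP-D3(BJ)/def2-SVP.

What does the endo meta structure look like? The reacting atoms form a ring of six atoms, and the optimised geometry has 2.22 Å for C3-C2 and 2.17 Å for C7-C6 at the transition state of the endo meta path. C3-C2 has covered 36% of the way to its product bond order, and C7-C6 has covered 40% of the way to its product bond order.

Does its exo partner look alike? Six reacting atoms make up this ring as well, and the calculation locates 2.27 Å for C3-C2 and 2.12 Å for C7-C6 at the transition state of the exo meta path. C3-C2 has covered 34% of the way to its product bond order, and C7-C6 has covered 42% of the way to its product bond order.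

What about the ortho pairing, where C3 meets C6 and C7 meets C2? The endo structure has 1.96 Å for C3-C6 and 2.54 Å for C7-C2 at the transition state of the endo ortho path. C3-C6 has covered 53% of the way to its product bond order, and C7-C2 has covered 23% of the way to its product bond order.

The exo ortho structure has 1.98 Å for C3-C6 and 2.48 Å for C7-C2 at the transition state of the exo ortho path. C3-C6 has covered 51% of the way to its product bond order, and C7-C2 has covered 25% of the way to its product bond order.

How high are the four barriers? What follows is electronic energy at ωB97M-V/def2-TZVP on geometries from B3LYP-D3(BJ)/def2-SVP in the gas phase wherever nothing else is named, with each barrier counted from the separated molecules. For the meta pairing, the calculation gives a barrier of 22.6 kcal/mol in electronic energy above the separated molecules at ωB97M-V/def2-TZVP//B3LYP-D3(BJ)/def2-SVP in the gas phase on the endo meta path. Beside it stands a barrier of 22.7 kcal/mol in electronic energy above the separated molecules at ωB97M-V/def2-TZVP//B3LYP-D3(BJ)/def2-SVP in the gas phase on the exo meta path. The ortho pairing shows a barrier of 21.6 kcal/mol in electronic energy above the separated molecules at ωB97M-V/def2-TZVP//B3LYP-D3(BJ)/def2-SVP in the gas phase on the endo ortho path. Next to that comes a barrier of 20.7 kcal/mol in electronic energy above the separated molecules at ωB97M-V/def2-TZVP//B3LYP-D3(BJ)/def2-SVP in the gas phase on the exo ortho path.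

How do the two ortho paths stand against each other? The barrier in electronic energy above the separated molecules at ωB97M-V/def2-TZVP//B3LYP-D3(BJ)/def2-SVP in the gas phase of the endo ortho path and that of the exo ortho path lie 0.9 kcal/mol apart, which counts as about the same. For this pair, the exo ortho path and the endo ortho path lie too close to name a winner.

And the two meta paths? Here, the barrier in electronic energy above the separated molecules at ωB97M-V/def2-TZVP//B3LYP-D3(BJ)/def2-SVP in the gas phase on the endo meta path, 22.6 kcal/mol, and that on the exo meta path, 22.7 kcal/mol, are about the same.

How do the pairings stand across the fork? Going from the exo ortho path to the endo meta path raises the barrier in electronic energy above the separated molecules at ωB97M-V/def2-TZVP//B3LYP-D3(BJ)/def2-SVP in the gas phase by 1.9 kcal/mol, from 20.7 kcal/mol to 22.6 kcal/mol. Likewise, going from the exo ortho path to the exo meta path raises the barrier in electronic energy above the separated molecules at ωB97M-V/def2-TZVP//B3LYP-D3(BJ)/def2-SVP in the gas phase by 2.0 kcal/mol, from 20.7 kcal/mol to 22.7 kcal/mol. Setting the two endo paths side by side, the barrier in electronic energy above the separated molecules at ωB97M-V/def2-TZVP//B3LYP-D3(BJ)/def2-SVP in the gas phase on the endo ortho path, 21.6 kcal/mol, and that on the endo meta path, 22.6 kcal/mol, are about the same. The series as a whole spans a range of 2.0 kcal/mol between the lowest and the highest value of the barrier in electronic energy above the separated molecules at ωB97M-V/def2-TZVP//B3LYP-D3(BJ)/def2-SVP in the gas phase in the series.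

What energy goes with closing the ring? The meta pairing has a reaction energy of -44.2 kcal/mol in electronic energy between the separate, relaxed molecules of the two sides at ωB97M-V/def2-TZVP//B3LYP-D3(BJ)/def2-SVP in the gas phase on the endo meta path. Its other member shows a reaction energy of -43.7 kcal/mol in electronic energy between the separate, relaxed molecules of the two sides at ωB97M-V/def2-TZVP//B3LYP-D3(BJ)/def2-SVP in the gas phase on the exo meta path. The ortho pairing has a reaction energy of -43.2 kcal/mol in electronic energy between the separate, relaxed molecules of the two sides at ωB97M-V/def2-TZVP//B3LYP-D3(BJ)/def2-SVP in the gas phase on the endo ortho path. Its other member shows a reaction energy of -44.5 kcal/mol in electronic energy between the separate, relaxed molecules of the two sides at ωB97M-V/def2-TZVP//B3LYP-D3(BJ)/def2-SVP in the gas phase on the exo ortho path.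

Where do the transition states stand along their paths? The transition state is early in all four paths.

Which new bond has come further in the ortho structures? On this question, at the transition state of the endo ortho path, C7-C2 is less advanced than C3-C6. The second ortho structure gives its own answer: at the transition state of the exo ortho path, C7-C2 is less advanced than C3-C6.

And how do the two distances compare in the meta structures? In the endo case, C3-C2 at the transition state of the endo meta path, 2.22 Å, is longer than C7-C6, 2.17 Å. In the exo case, C3-C2 at the transition state of the exo meta path, 2.27 Å, is longer than C7-C6, 2.12 Å.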